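The bonds that have to be made and broken are those between the named atoms of `C1CC[S:2]C1.C[C:6](=[O:8])[O:4][OH:7]>>C1CC[S:2](=[O:7])C1.C[C:6]([OH:8])=[O:4]`. As drawn, from left to right, this step is an oxidation of a sulfide or thiophene at sulfur by a peracid. Two bonds form, S2-O7 and H7-O8, and two break, O7-H7 and O7-O4. Two other bonds change their order: O4-C6 rises to a double bond and C6-O8 drops to a single bond. The sulfide is tetrahydrothiophene, `C1CC[S:2]C1`, a saturated ring of five atoms, four carbons and S2. Each ring neighbour of S2 is a methylene carbon, and S2 bears nothing beyond these two carbons. The peracid is peracetic acid, `C[C:6](=[O:8])[O:4][OH:7]`. Its chain of reacting atoms runs from C6 through O4 to O7 and ends at H7. C6 also bears a methyl group and the doubly bound O8, which carries no hydrogen as drawn. O7 is the terminal oxygen of the peroxide link, bonded to O4 and H7 and to nothing else. Of the six bonds that change, five lie wholly within the peracid, and one, S2-O7, joins the two molecules. The methyl group and the ring carbons take part in none of these changes. In the sulfoxide `[O:7]=[S:2]1CCCC1`, the ring keeps its five atoms and S2 now bears the doubly bound O7. In acetic acid, `C[C:6](=[O:4])[OH:8]`, O8 now bears the former H7 and O4 is the doubly bound oxygen on C6.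

Geometries from B3LYP-D3(BJ)/def2-SVP; on them electronic energies in the gas phase, barriers from the separated molecules. Between B3LYP-D3(BJ)/def2-SVP and B3LYP-D3(BJ)/def2-TZVP this step's barrier moves by +0.8 kcal/mol: from 2.8 kcal/mol to 3.6 kcal/mol. In its class, 68 steps computed alike, the same change comes to +0.6 kcal/mol in the median and to between -0.5 kcal/mol and +2.1 kcal/mol in eight of ten: this step lies inside that span. Add the class's median to a barrier at B3LYP-D3(BJ)/def2-SVP: in eight of ten or more of these steps the sum lay within 1.5 kcal/mol of the barrier at B3LYP-D3(BJ)/def2-TZVP; on a next step of the class allow for as much. This step's own sum, 3.4 kcal/mol, misses its barrier at B3LYP-D3(BJ)/def2-TZVP by 0.2 kcal/mol: within the allowance; without the median added the miss is 0.8 kcal/mol; this step is itself among the 68 steps counted.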